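`CC[CH2:9][S:5][S@@:6](C)=[O:1]`

Notes to self, thiosulfinate step. C9 carries an ethyl group, two hydrogens, one of them H9, and S5. S5 is joined to S6, which carries a methyl group and O1, drawn double. The step as drawn: `CC[CH2:9][S:5][S@@:6](C)=[O:1]>>CC[CH:9]=[S:5].C[S:6][OH:1]`.

The step drawn here, read from left to right, is a syn elimination of a thiosulfinate over five centres, giving a thiocarbonyl compound and a sulfenic acid.

Reading the drawing, H9-C9 and S5-S6 break and H9-O1 forms. C9-S5 rises to a double bond and S6-O1 drops to a single bond. The transition state holds H9, C9, S5, S6 and O1 in a ring of five atoms.

The forecaster reasoned that S5-S6 is weak and long, and that it is easy to cleave. The forecaster thought the sulfinyl oxygen a good hydrogen acceptor. The forecaster expected the ring of five atoms to push the barrier up and the weak bond to pull it down. For the energy of the step, the forecaster reasoned that a weak carbon-sulfur double bond and a fragile sulfenic acid make poor products. The forecaster argued that the reactant gives up a carbon-hydrogen bond and the sulfur-sulfur bond for only a weak pi bond and an oxygen-hydrogen bond. The forecaster assumed that the split into two molecules brings no help in electronic energy. The forecaster expected the step to be endothermic on that count of bonds.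

Now the barrier itself. Unless something else is named, an energy here is an electronic energy at ωB97M-V/def2-TZVP on geometries from B3LYP-D3(BJ)/def2-SVP in the gas phase and a barrier is counted from the reactant at its lowest located minimum. The calculation puts the step at a barrier of 27.9 kcal/mol in electronic energy above the reactant at its lowest located minimum at ωB97M-V/def2-TZVP//B3LYP-D3(BJ)/def2-SVP in the gas phase. The blind forecast of 29.0 kcal/mol for the barrier in electronic energy above the reactant at its lowest located minimum at ωB97M-V/def2-TZVP//B3LYP-D3(BJ)/def2-SVP in the gas phase lies 1.1 kcal/mol over the calculated value and counts as a hit.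

Next, the kinds of energy. Zero-point energy is the vibrational energy a molecule keeps even at absolute zero. With that term the step shows a barrier of 24.2 kcal/mol in electronic energy with zero-point energy above the reactant at its lowest located minimum at ωB97M-V/def2-TZVP//B3LYP-D3(BJ)/def2-SVP in the gas phase. Enthalpy brings a barrier of 24.1 kcal/mol in enthalpy above the reactant at its lowest located minimum at ωB97M-V/def2-TZVP//B3LYP-D3(BJ)/def2-SVP in the gas phase. Free energy gives a barrier of 24.4 kcal/mol in free energy (harmonic, 1 atm) above the reactant at its lowest located minimum at ωB97M-V/def2-TZVP//B3LYP-D3(BJ)/def2-SVP in the gas phase. Treating the low modes differently gives a barrier of 24.2 kcal/mol in free energy (low modes after Grimme, 1 atm) above the reactant at its lowest located minimum at ωB97M-V/def2-TZVP//B3LYP-D3(BJ)/def2-SVP in the gas phase. The change of standard state gives a barrier of 24.4 kcal/mol in free energy (harmonic, 1 M) above the reactant at its lowest located minimum at ωB97M-V/def2-TZVP//B3LYP-D3(BJ)/def2-SVP in the gas phase. The low-mode version at that standard state has a barrier of 24.2 kcal/mol in free energy (low modes after Grimme, 1 M) above the reactant at its lowest located minimum at ωB97M-V/def2-TZVP//B3LYP-D3(BJ)/def2-SVP in the gas phase. Counted on the geometry's own footing, the barrier, counted from the reactant at its lowest located minimum, falls by 3.7 kcal/mol when electronic energy with zero-point energy takes the place of electronic energy at B3LYP-D3(BJ)/def2-SVP in the gas phase. On that same footing, the barrier, counted from the reactant at its lowest located minimum, falls by 3.5 kcal/mol when free energy (harmonic, 1 atm) takes the place of electronic energy at B3LYP-D3(BJ)/def2-SVP in the gas phase.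

Now keep the geometries and swap the level. With the saddle point and the minima on both sides kept as optimised at B3LYP-D3(BJ)/def2-SVP, the barrier in electronic energy above the reactant at its lowest located minimum in the gas phase comes to 17.0 kcal/mol at B3LYP-D3(BJ)/def2-SVP, 24.8 kcal/mol at B3LYP-D3(BJ)/def2-TZVP, 20.5 kcal/mol at M06-2X/6-311+G(d,p), 21.3 kcal/mol at M06-2X/6-31G(d) and 27.9 kcal/mol at ωB97M-V/def2-TZVP. Staying with one functional, in electronic energy in the gas phase, the change from B3LYP-D3(BJ)/def2-SVP to B3LYP-D3(BJ)/def2-TZVP//B3LYP-D3(BJ)/def2-SVP raises the barrier, counted from the reactant at its lowest located minimum, by 7.8 kcal/mol. Changing functional and basis, in electronic energy in the gas phase, the change from B3LYP-D3(BJ)/def2-SVP to M06-2X/6-31G(d)//B3LYP-D3(BJ)/def2-SVP raises the barrier, counted from the reactant at its lowest located minimum, by 4.3 kcal/mol. Likewise, in electronic energy in the gas phase, the change from B3LYP-D3(BJ)/def2-SVP to M06-2X/6-311+G(d,p)//B3LYP-D3(BJ)/def2-SVP raises the barrier, counted from the reactant at its lowest located minimum, by 3.5 kcal/mol.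

Last, where the step leads. The path ends at a reaction energy of 16.2 kcal/mol in electronic energy between the minima at the two ends of the path at ωB97M-V/def2-TZVP//B3LYP-D3(BJ)/def2-SVP in the gas phase. The geometry's own level has a reaction energy of 6.9 kcal/mol in electronic energy between the minima at the two ends of the path at B3LYP-D3(BJ)/def2-SVP in the gas phase. The separated products sit at a reaction energy of 20.5 kcal/mol in electronic energy between the separate, relaxed molecules of the two sides at ωB97M-V/def2-TZVP//B3LYP-D3(BJ)/def2-SVP in the gas phase. The blind forecast of 13.0 kcal/mol for the reaction energy in electronic energy between the separate, relaxed molecules of the two sides at ωB97M-V/def2-TZVP//B3LYP-D3(BJ)/def2-SVP in the gas phase lies 7.5 kcal/mol under the calculated value.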